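Take nothing on trust but the drawing. Look at what hangs on the ring in `CC(C)(C)O[C:7]1=[CH:3][CH2:8][S:2](=O)(=O)[C@@H:1]1C>>CC(C)(C)O/[C:7](=[CH:1]\C)[CH:3]=[CH2:8].O=[S:2]=O`. C1 carries a methyl group and is bonded to S2 and to C7. C7 carries the tert-butoxy group through its oxygen and stands doubly bonded to C3. C8 is a plain methylene between C3 and S2, and S2 holds two oxygens. The step drawn here, read from left to right, is a cheletropic loss of sulfur dioxide from a 3-sulfolene to a diene. C1-S2 and C8-S2 break. C1-C7 rises to a double bond, C3-C8 rises to a double bond, and C7-C3 drops to a single bond.

The forecaster reasoned that both carbon-sulfur bonds would break in one event, with a single saddle point and no intermediate. It reasoned that a developing charge or radical character at C1 should be stabilised by the methyl group and by C7. It mistakenly held that the unsubstituted methylene C8 should get no such help; C8 lacks the methyl group, but it too is allylic, and charge or radical character there can spread onto the alkoxy-bearing C7. The forecaster expected C1-S2 to stretch first, with C8-S2 lagging. The transition state should lie about midway along the path, since the ring double bond should be only partly shifted there. The forecaster reasoned that the alkoxy group on C7 should take something off the barrier of a ring without that group.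

Now to the calculation: what follows is electronic energy at B3LYP-D3(BJ)/def2-SVP in the gas phase wherever nothing else is named, with each barrier counted from the minimum at the reactant end of the path. The bond orders are of Wiberg's kind, in the IAO basis.

Take C1-S2 and C8-S2 partway up the climb: where do they stand? At 26% of the stretch of the path in which the bonds change the electronic energy at B3LYP-D3(BJ)/def2-SVP in the gas phase is 13.7 kcal/mol above the minimum at the reactant end of the path, with C1-S2 at 1.96 Å (bond order 0.63), C8-S2 at 2.16 Å (0.52).

Where, then, does the saddle point sit? The transition state comes at 45% of the stretch of the path in which the bonds change. On its place along the path, the blind forecast that the transition state would be central holds: judged by how far the bond changes have come, the transition state is central.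

How high is it, though? The calculation gives a 17.6 kcal/mol barrier in electronic energy above the minimum at the reactant end of the path at B3LYP-D3(BJ)/def2-SVP in the gas phase. Beside that stands a 32.4 kcal/mol barrier in electronic energy above the minimum at the reactant end of the path at ωB97M-V/def2-TZVP//B3LYP-D3(BJ)/def2-SVP in the gas phase. The blind forecast of 31.0 kcal/mol for the barrier in electronic energy above the minimum at the reactant end of the path at B3LYP-D3(BJ)/def2-SVP in the gas phase lies 13.4 kcal/mol over the calculated value.

Do the two bonds to S2 change together, or one after the other? C8-S2 is half changed at 38% of the stretch of the path in which the bonds change, and C1-S2 is half changed at 53% of that stretch. At the transition state, C1-S2 is less advanced than C8-S2. Turning to the sequence, the blind forecast that C1-S2 would change before C8-S2 along the path has the numbers leaning against it: they put C8-S2 ahead, though not by enough on every measure for a firm call.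

Is a second stage hiding somewhere along the path? The forecast that the path would run in one stage holds: the path has a single stage.

Beyond the saddle point, what remains of C1-S2 and C8-S2? At 51% of the stretch of the path in which the bonds change the electronic energy at B3LYP-D3(BJ)/def2-SVP in the gas phase is 17.3 kcal/mol above the minimum at the reactant end of the path, with C1-S2 at 2.14 Å (bond order 0.44), C8-S2 at 2.50 Å (0.24). The point at 51% of that stretch is not the path's end: its energy stands 16.6 kcal/mol above the minimum at the product end of the path. The calculation gives a 0.7 kcal/mol reaction energy in electronic energy between the minima at the two ends of the path at B3LYP-D3(BJ)/def2-SVP in the gas phase. This step's reaction energy is better taken from ωB97M-V/def2-TZVP, which on the same geometries gives +16.3 kcal/mol.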